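The bonds to be made and broken can be read from the labels of `COC(=O)[N-:4][N+:7](C)=[CH2:1].CO[CH:9]=[CH2:3]>>COC(=O)[N:4]1[N:7](C)[CH2:1][C@H:9](OC)[CH2:3]1`. The step drawn here, read from left to right, is a 1,3-dipolar cycloaddition of an azomethine imine to an alkene. The azomethine imine is a chain of three reacting atoms: N4 carries the formal negative charge and a methoxycarbonyl group, N7 carries the formal positive charge and a methyl group, and C1 is a methylene end joined to N7 by a double bond. In the alkene, C9 bears a methoxy group and one hydrogen, and C3 is a methylene end. Two bonds form: C1-C9 joins the methylene end of the azomethine imine to the carbon with the methoxy group, and N4-C3 joins the nitrogen with the methoxycarbonyl group to the methylene end of the alkene. C1-N7 drops to a single bond, and C9-C3 drops to a single bond. The product holds a new five-membered ring with two neutral nitrogens, and C9 is drawn as a stereocentre. B3LYP-D3(BJ)/def2-SVP, gas phase, for energies, geometries and harmonic frequencies alike; in this class two molecules meet at the saddle point, and both barriers count from the separated molecules. At absolute zero the vibrations still hold energy, the zero-point energy; its change up to the saddle point corrects the electronic barrier. This step's barrier: 7.0 kcal/mol in electronic energy, 8.2 kcal/mol with zero-point energy; the correction is +1.2 kcal/mol. 101 steps counted for the class: a median correction of +1.5 kcal/mol, four in five between +1.2 kcal/mol and +1.7 kcal/mol; this step's correction lies at the lower end of that range. Adding 1.5 kcal/mol to the electronic barrier of each of these steps gave the one with zero-point energy to within 0.3 kcal/mol in at least four cases in five: the margin to keep. The rule's answer for this step is 8.5 kcal/mol, the calculated barrier 8.2 kcal/mol; they part by 0.3 kcal/mol: inside the margin.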